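The forecaster in this case could see the two structures, the bonds that change, the level and the medium. No energy, bond order, charge or length from the path was in front of it. The step is drawn as `CC(C)(C)[C@@:9]1(C)[CH:1]=[CH:4][C:6]1=O>>CC(C)(C)/[C:9](C)=[CH:1]\[CH:4]=[C:6]=O`. The step drawn here, read from left to right, is an electrocyclic ring opening of a cyclobutenone to a vinylketene.

The structures themselves settle a fair amount. The ring of the reactant holds four carbons: C9, C1, C4 and C6. C6 carries the carbonyl oxygen, C1 and C4 share the ring double bond, and C9 is quaternary, bearing a methyl group and a tert-butyl group. On the product side the ring is gone. C6-C9 breaks, C4-C1 drops to a single bond, and both C1-C9 and C6-C4 rise to double bonds. C6 ends as the central carbon of the ketene unit, still joined to its oxygen.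

The forecaster reasoned that the barrier would reflect the cost of twisting the ring open with the pi system partly disrupted. It reasoned that the quaternary carbon C9 would weaken C6-C9 and lower the barrier. The forecaster also reasoned that the tert-butyl group would turn inward toward C4 at a cost to this path. It expected that penalty to be moderate because an alkyl group is a weak donor. It expected a barrier somewhat above that of a plain cyclobutenone opening.

For the transition state, the forecaster expected C6-C9 to be substantially stretched with the new pi bonds only partly formed. It reasoned that the inward group would push the system slightly later, and it guessed a single distance for C6-C9 from this picture. The forecaster reasoned that the open product would gain only limited stabilization, and it concluded that the transition state should be central along the path.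

Now the calculation. Energies are given in electronic energy at ωB97M-V/def2-TZVP//B3LYP-D3(BJ)/def2-SVP in the gas phase, unless something else is named, and a barrier is counted from the reactant at its lowest located minimum. For the climb from the ring to the saddle point, the computed result is a barrier of 33.6 kcal/mol in electronic energy above the reactant at its lowest located minimum at ωB97M-V/def2-TZVP//B3LYP-D3(BJ)/def2-SVP in the gas phase. The blind forecast of 31.0 kcal/mol for the barrier in electronic energy above the reactant at its lowest located minimum at ωB97M-V/def2-TZVP//B3LYP-D3(BJ)/def2-SVP in the gas phase was 2.6 kcal/mol too low. Between the two ends of the step stands a reaction energy of 1.9 kcal/mol in electronic energy between the separate, relaxed molecules of the two sides at ωB97M-V/def2-TZVP//B3LYP-D3(BJ)/def2-SVP in the gas phase. The saddle point itself has a single imaginary frequency of 568i cm-1, and the path has a single stage.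

The geometry comes next, starting with the ring bond that breaks. The optimised structures have C6-C9 measuring 1.58 Å at the reactant end of the path and C6-C9 measuring 2.15 Å at the transition state. The forecast of 2.15 Å for C6-C9 was exactly right, which counts as a hit.

Charges are IAO charges and bond orders are Wiberg bond orders in the IAO basis, at B3LYP-D3(BJ)/def2-SVP. The carbonyl carbon carries 0.37 e on C6 at the reactant end of the path and 0.38 e on C6 at the transition state. The other end of the breaking bond carries -0.01 e on C9 at the reactant end of the path and -0.05 e on C9 at the transition state.

How far have the bonds come at the saddle point? The calculation has C6-C9 with a bond order of 0.38, beside C6-C4 with a bond order of 1.37 and C1-C9 with a bond order of 1.34. The remaining bond of the chain is C4-C1 with a bond order of 1.39. C6-C9 has covered 62% of the way to its product bond order. The blind forecast that the transition state would be central does not hold: this is a late transition state.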